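Look first at the atoms that are about to react, and at what sits on them. In the ring `C[c:11]1[n:4][n:3][cH:5][n:2][n:7]1`, C11 carries a methyl group and C5 carries a hydrogen. These two carbons stand opposite each other in the six-membered ring, and each has two ring nitrogens as neighbours: N4 and N7 on C11, N3 and N2 on C5. What sits on the alkene? In `CN(C)/[CH:8]=[CH:6]/C=O`, C8 carries a dimethylamino group and a hydrogen, while C6 carries a hydrogen and the carbonyl group.

Now put the two partners side by side: `C[c:11]1[n:4][n:3][cH:5][n:2][n:7]1.CN(C)/[CH:8]=[CH:6]/C=O>>CN(C)[C@@H:8]1[C@H:5]2[N:3]=[N:4][C@:11](C)([N:7]=[N:2]2)[C@H:6]1C=O`.

The step drawn here, read from left to right, is a Diels-Alder reaction of an azine with an alkene.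

Which bonds must change? C11-C6 forms and C5-C8 forms, so the two alkene carbons end up as a bridge between C11 and C5 of the old ring. C6-C8 drops to a single bond. C11-N7, C11-N4, N2-C5 and N3-C5 each drop to a single bond, N7-N2 rises to a double bond, and N4-N3 rises to a double bond.

How high is the barrier of this step? And how many numbers can you honestly quote for one and the same saddle point?

Fix the convention first: barriers are counted from the separated molecules; unless something else is named they are given in electronic energy, in the gas phase, at ωB97M-V/def2-TZVP//B3LYP-D3(BJ)/def2-SVP. On that footing the calculation gives a 16.5 kcal/mol barrier in electronic energy above the separated molecules at ωB97M-V/def2-TZVP//B3LYP-D3(BJ)/def2-SVP in the gas phase. What does zero-point energy do to that number? You now have an 18.2 kcal/mol barrier in electronic energy with zero-point energy above the separated molecules at ωB97M-V/def2-TZVP//B3LYP-D3(BJ)/def2-SVP in the gas phase.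

The enthalpy of activation is the heat that must be taken up at constant pressure to bring the separated molecules to the saddle point. For this step you get a 17.1 kcal/mol barrier in enthalpy above the separated molecules at ωB97M-V/def2-TZVP//B3LYP-D3(BJ)/def2-SVP in the gas phase.

And free energy? Here the calculation arrives at a 34.0 kcal/mol barrier in free energy (harmonic, 1 atm) above the separated molecules at ωB97M-V/def2-TZVP//B3LYP-D3(BJ)/def2-SVP in the gas phase. Treat the low modes after Grimme and you read a 33.5 kcal/mol barrier in free energy (low modes after Grimme, 1 atm) above the separated molecules at ωB97M-V/def2-TZVP//B3LYP-D3(BJ)/def2-SVP in the gas phase.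

One choice remains: the standard state. Keep the harmonic treatment and you have a 32.1 kcal/mol barrier in free energy (harmonic, 1 M) above the separated molecules at ωB97M-V/def2-TZVP//B3LYP-D3(BJ)/def2-SVP in the gas phase. Keep the low modes after Grimme and you have a 31.6 kcal/mol barrier in free energy (low modes after Grimme, 1 M) above the separated molecules at ωB97M-V/def2-TZVP//B3LYP-D3(BJ)/def2-SVP in the gas phase. Each of these figures belongs to the same saddle point, so always name its kind of energy when you quote it.

Where does the step lead? The calculation finds a reaction energy in electronic energy between the minima at the two ends of the path at B3LYP-D3(BJ)/def2-SVP in the gas phase that comes to 9.0 kcal/mol. The path shows a reaction energy in electronic energy between the minima at the two ends of the path at ωB97M-V/def2-TZVP//B3LYP-D3(BJ)/def2-SVP in the gas phase that comes to 0.1 kcal/mol.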